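`O=[S:8]1(=O)[CH2:7][CH:2]=[C:5](C(F)F)[CH2:4]1`

Two bonds have to break here, C7-S8 and C4-S8. Three more bonds change their order: C7-C2 rises to a double bond, C5-C4 rises to a double bond, and C2-C5 drops to a single bond. Now look at what carries these changes. In `O=[S:8]1(=O)[CH2:7][CH:2]=[C:5](C(F)F)[CH2:4]1` you have a five-membered ring in which S8 is bonded to the methylene carbons C7 and C4, while C5 carries the difluoromethyl group and is doubly bonded to C2. What comes out? S8 leaves with its two oxygens as `O=S=O`, and the carbons stay behind as the diene `C=CC(=C)C(F)F`.

Where do the structures come from? The saddle point and the minima on both sides were optimised at B3LYP-D3(BJ)/def2-SVP. Every other level below is a single point on those same structures. So you have three questions to keep open. How high is the barrier? What does the whole step cost? And how far do these numbers differ from level to level?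

A word on the counting: unless something else is named, an energy here is an electronic energy at B3LYP-D3(BJ)/def2-SVP in the gas phase, and a barrier is counted from the reactant at its lowest located minimum. Start where the structures were found: the calculation finds a 19.8 kcal/mol barrier in electronic energy above the reactant at its lowest located minimum at B3LYP-D3(BJ)/def2-SVP in the gas phase. For the whole step you have a 7.2 kcal/mol reaction energy in electronic energy between the separate, relaxed molecules of the two sides at B3LYP-D3(BJ)/def2-SVP in the gas phase.

Next comes a level whose name differs from that of the geometry's level in its basis set alone. What does the barrier come to there? On the same geometries you get a 22.9 kcal/mol barrier in electronic energy above the reactant at its lowest located minimum at B3LYP-D3(BJ)/6-31G(d)//B3LYP-D3(BJ)/def2-SVP in the gas phase. The whole step, on those geometries, comes out as an 11.5 kcal/mol reaction energy in electronic energy between the separate, relaxed molecules of the two sides at B3LYP-D3(BJ)/6-31G(d)//B3LYP-D3(BJ)/def2-SVP in the gas phase. In electronic energy in the gas phase, the change from B3LYP-D3(BJ)/def2-SVP to B3LYP-D3(BJ)/6-31G(d)//B3LYP-D3(BJ)/def2-SVP raises the barrier, counted from the reactant at its lowest located minimum, by 3.1 kcal/mol.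

Now turn to a level with another functional and another basis set in its name. What stands at the saddle point now? On the same geometries you get a 34.0 kcal/mol barrier in electronic energy above the reactant at its lowest located minimum at ωB97M-V/def2-TZVP//B3LYP-D3(BJ)/def2-SVP in the gas phase. For the whole step, on those geometries, you have a 17.4 kcal/mol reaction energy in electronic energy between the separate, relaxed molecules of the two sides at ωB97M-V/def2-TZVP//B3LYP-D3(BJ)/def2-SVP in the gas phase. In electronic energy in the gas phase, the change from B3LYP-D3(BJ)/def2-SVP to ωB97M-V/def2-TZVP//B3LYP-D3(BJ)/def2-SVP raises the barrier, counted from the reactant at its lowest located minimum, by 14.3 kcal/mol.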